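What does it take to go from these two molecules to the product in `FC(F)(F)[C:7]#[N+:1][S-:2].C[C:5]1=[CH:8]CCCC1=O>>C[C@@:5]12C(=O)CCC[C@@H:8]1[S:2][N:1]=[C:7]2C(F)(F)F`, and how far does the barrier of such a step depend on the kind of calculation?

Two bonds have to be made, C7-C5 and S2-C8, and no link between atoms is broken outright; C7-N1 drops to a double bond, and C5-C8 drops to a single bond.

As drawn, from left to right, this step is a 1,3-dipolar cycloaddition of a nitrile sulfide to an alkene.

Take the molecules in turn. One of them, `FC(F)(F)[C:7]#[N+:1][S-:2]`, is an open chain in which C7 is joined to N1 by a triple bond and N1 is joined to S2 by a single bond. As drawn, N1 carries a formal positive charge and S2 a formal negative charge. C7 also bears a trifluoromethyl group, and S2 is bonded to nothing but N1.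

The other molecule, `C[C:5]1=[CH:8]CCCC1=O`, is a six-membered carbon ring with a ketone group, and C5-C8 is its carbon-carbon double bond. C5 bears a methyl group and is bonded to the carbonyl carbon. C8 bears one hydrogen and is bonded to a methylene group of the ring. The two ends of this double bond are therefore different, and the new bonds join C7 to the methyl-bearing C5 and S2 to the hydrogen-bearing C8.

What is new in the product is a five-membered ring of C5, C7, N1, S2 and C8, fused to the six-membered ring along C5-C8. C5 now bears four carbon neighbours, C8 bears S2 and its hydrogen, and the formal charges are gone. Both C5 and C8 are drawn with a defined configuration.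

Counted from the complex of the two partners: electronic energies, gas phase, geometries from B3LYP-D3(BJ)/def2-SVP throughout. The two molecules first bind to a complex that lies 0.6 kcal/mol below them at B3LYP/def2-SVP; from the separated molecules the saddle point stands at 11.4 kcal/mol: the barriers here count from the complex, where the climb starts. The depth of the complex is no sharp number here: in a double-zeta basis close partners borrow each other's basis functions, and that lowers both the complex and the transition state by a few kcal/mol against the separated molecules.

-3.7 kcal/mol: by so much this step's barrier moves from B3LYP/def2-SVP, 12.0 kcal/mol, to B3LYP-D3(BJ)/def2-SVP, 8.3 kcal/mol. Eight of ten of the 667 steps of its class computed alike show a move between -3.8 kcal/mol and -1.2 kcal/mol, with a median of -2.7 kcal/mol: this step lies inside that span. What to allow for on a next step of this class computed alike: 1.5 kcal/mol around the barrier at B3LYP/def2-SVP with the class's median added, as in eight of ten or more of these steps. For this step too the sum came within the allowance: 9.3 kcal/mol, 1.0 kcal/mol from its barrier at B3LYP-D3(BJ)/def2-SVP; taken as it is, the barrier at B3LYP/def2-SVP misses that at B3LYP-D3(BJ)/def2-SVP by 3.7 kcal/mol; this step is itself among the 667 steps counted.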